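The question is which bonds change in the step `C/[CH:7]=[C:8](/C)[CH:1](O)[CH:5]=O>>C[CH:7]([CH:5]=O)/[C:8](C)=[CH:1]\O`, and where its barrier stands in its class. The bonds to be made and broken are these: C5-C7 forms and C1-C5 breaks. Steps of two public data sets, computed anew, with the same pattern of forming, breaking and order-changing bonds between the same elements make up its class. The reactant and the product are isomers, each with six carbon atoms and two oxygen atoms. The reactant is an open chain of five carbon atoms with one methyl branch. One end of the chain is the methyl group on C7. The other end is C5, the carbon of a formyl group, which bears one hydrogen and a doubly bonded oxygen. C7 and C8 are joined by the one carbon-carbon double bond of the molecule; C7 bears one hydrogen and the methyl group just named, and C8 bears the methyl branch. C1 stands between C8 and C5 and bears one hydrogen and a hydroxyl group. Read along the chain, the four reacting atoms run C7, C8, C1, C5, so the two atoms of the new bond stand at the ends of this run. The formyl group passes whole from C1 to C7, keeping its hydrogen and its oxygen. C8-C7 drops to a single bond and C1-C8 rises to a double bond. Every hydrogen stays on the atom that held it, and the hydroxyl group stays on C1. At the saddle point C1, C5, C7 and C8 form a ring of four atoms. The product is an enol: C1 now bears its hydroxyl group and its hydrogen on a double bond to C8, and C7 now bears the formyl group beside its hydrogen and its methyl group. Counted from the minimum at the reactant end of the path: electronic energies, gas phase, geometries from B3LYP-D3(BJ)/def2-SVP throughout. This step's barrier is 50.6 kcal/mol at M06-2X/def2-TZVP and 52.5 kcal/mol at ωB97M-V/def2-TZVP: it moves by +1.9 kcal/mol. In its class, 808 steps computed alike, the same change comes to +0.4 kcal/mol in the median and to between -1.1 kcal/mol and +2.2 kcal/mol in eight of ten: this step lies inside that span. A small median move, +0.4 kcal/mol: what counts on a next step of this class computed alike is the allowance, 1.8 kcal/mol around the barrier at M06-2X/def2-TZVP with the median added: it held in eight of ten or more of these steps. For this step the sum is 51.0 kcal/mol and the barrier at ωB97M-V/def2-TZVP 52.5 kcal/mol: 1.5 kcal/mol apart, within the allowance; taken as it is, the barrier at M06-2X/def2-TZVP misses that at ωB97M-V/def2-TZVP by 1.9 kcal/mol; this step is one of the 808 steps counted.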